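Exam question: which bonds change in the step `c1cc([C:3]([CH2:2][O:6][CH:7]=[CH2:1])=[CH2:8])co1>>c1cc([C:3](=[CH2:2])[CH2:8][CH2:1][CH:7]=[O:6])co1`, and how high is its barrier?

The answer starts from the ring of six atoms in which the bonds change at the saddle point: C1, C7, O6, C2, C3 and C8, in a boat. The reactant `[CH2:1]=[CH:7][O:6][CH2:2][C:3](=[CH2:8])c1ccoc1` holds these atoms as an open chain. C1 is the methylene end of a vinyl group, and C7, the other carbon of that group, carries the ether oxygen O6. O6 links C7 to the methylene carbon C2. C2 stands on C3, which carries the furan ring and is doubly bonded to the methylene end C8. The chain thus runs from one alkene end, C1, through the ether oxygen to the other alkene end, C8, and these two ends are the atoms of the new bond.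

One bond forms and one breaks: C1-C8 forms and O6-C2 breaks. The other four bonds of the chain change their order. C7-O6 rises to a double bond, and C2-C3 rises to a double bond. C1-C7 drops to a single bond, and C3-C8 drops to a single bond. All six changes belong to the same step, and nothing is added or lost, so reactant and product are isomers.

The product `[CH2:2]=[C:3]([CH2:8][CH2:1][CH:7]=[O:6])c1ccoc1` is therefore an aldehyde. C7 keeps its hydrogen and is now the carbonyl carbon, with O6 as the carbonyl oxygen. C1 and C8 keep their hydrogens and form the methylene links between C7 and C3. C2 is the new methylene end on C3. The furan ring stays on C3, the same on both sides as drawn.

How high is the barrier of this rearrangement?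

Each number in a solvent rests on single points at the gas-phase geometries, in electronic energy at B3LYP-D3(BJ)/def2-SVP, and is set against the gas phase; the barrier is counted from the minimum at the reactant end of the path; up to 0.5 kcal/mol counts as about the same. The calculation gives this step a barrier of 31.4 kcal/mol in the gas phase. With the conductor-like model, acetonitrile lowers the barrier by 1.0 kcal/mol; toluene lowers it by 0.5 kcal/mol: the second counts as about the same as in the gas phase. With SMD, acetonitrile lowers the barrier by 1.2 kcal/mol; toluene lowers it by 1.0 kcal/mol. For each solvent the two continuum models, the conductor-like one and SMD, give barriers within 0.5 kcal/mol of each other. Charges are IAO charges. The labelled atoms are those of the chain from C1 to C8 as drawn, and at them C1-C8 forms, O6-C2 breaks, C7-O6 and C2-C3 rise to double bonds, and C1-C7 and C3-C8 drop to single bonds. Signs aside, the labelled atoms bear 0.13 e more charge at the transition state than at the reactant end of the path. Of every 100 steps computed alike whose labelled atoms bear over 0.10 e more charge, signs aside, at the transition state, acetonitrile in the conductor-like model lowers the barrier in 64, leaves it about the same in 21 and raises it in 15: this step is one of the 64 with the lower barrier; in SMD acetonitrile lowers this step's barrier.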